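Every bond on the start side is there again on the end side, and the two ends are drawn alike. You asked what a drawing alone tells you about how these rings pass each other and what that passage costs. Here is `[CH:12](/C(O)=O)=[CH:5]\[c:3]1[c:9]([n:10]n(-c2ccc(O)cc2)[cH:11]1)-[c:4]1[c:6]([OH:1])ccc([cH:8]1)O`, case A, and here is `c1[cH:21][c:19]([c:16](cc1Cl)[Cl:13])-[c:17]1[c:14](c[nH][n:20]1)/C=[N:18]/N1/C(C(=O)NC1=S)=C\C(OC)=O`, case B. Each shows the passage of two linked aromatic rings through a common plane. In both, the moving bond ties a pyrazole ring to a benzene ring. Both geometries and energies were produced by a neural network potential named OrbMol v2. On the pyrazole side the two drawings carry the same pattern of neighbours at the moving bond, and on the benzene side they part ways.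

Take case A first. The chain from C3 runs through C5 and C12 to a carboxylic acid, the second pyrazole nitrogen carries a hydroxyphenyl ring, and a further hydroxy group sits farther round the benzene ring. Next to the axis of case A, C3 bears an alkene or imine carbon, N10 is bare, C6 bears a hydroxy group and C8 bears a hydrogen. At the top C3 of case A faces C8 and N10 faces C6. The twist of one ring against the other of case A reads 15° at the top, against about 30° at the outset and about 30° at the finish, and the dihedral angle C3-C9-C4-C6 of case A is 163° at the top. At the top, where C3 of case A meets C8, H5···H8 is down to 1.91 Å, and at the top, where N10 of case A meets C6, N10···H1 is down to 1.77 Å. C9-C4 of case A is 1.47 Å at all three points. The group joined through C5-C3 of case A turns as well.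

Now case B. Its chain from C14 leads through N18 to a five-membered ring holding a carbonyl, a thiocarbonyl and an alkene that ends in a methyl ester, the second pyrazole nitrogen carries a hydrogen, and a further chlorine sits farther round the benzene ring. Around C17-C19 of case B, N20 is bare, C14 bears an alkene or imine carbon, C21 bears a hydrogen and C16 bears a chlorine. Going through the plane brings C14 of case B past C21 and N20 past C16. At the outset the angle between the two ring planes of case B is about 60°, at the top 1°, at the finish about 65°, and the dihedral angle C14-C17-C19-C16 of case B is 179° at the top. Where C14 of case B passes C21, the nearest approach is N18···H21 at 1.99 Å, and where N20 of case B passes C16, N20···Cl13 closes to 2.86 Å at the top. C17-C19 of case B stays at 1.48 Å throughout. The potential approximates ωB97M-V in def2-TZVPD.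

Now the cost of each passage. Barriers start from the first minimum, in gas-phase electronic energy. The calculation finds a barrier of 2.4 kcal/mol for case A and a barrier of 8.3 kcal/mol for case B. One starting conformer of each molecule was followed. The end of case A lies at 0.2 kcal/mol against the start, which counts as level. The end of case B lies at 0.9 kcal/mol against the start, which counts as level. Case A passes over a barrier 5.9 kcal/mol lower than that of case B. Keep the two drawings side by side as you read that figure. These are different molecules, so a gap in barrier need not come from the axis alone. One last remark concerns the paths themselves. Each molecule has a single computed transition state here, and more may exist.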